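How high is the barrier of this step, and how much does that number depend on the level of theory?

Let us take it slowly, and start with the groups around the reacting atoms in `C/[CH:4]=[CH:8]\[CH2:1][O:3]/[CH:2]=[CH:7]/c1ccc(Br)cc1>>C[C@H:4]([CH:8]=[CH2:1])[C@H:7](c1ccc(Br)cc1)[CH:2]=[O:3]`. On the left, C4 carries a methyl group and is double-bonded to C8. C8 is joined to the methylene carbon C1, and C1 is joined to the ether oxygen O3. On the other side of O3 stands C2, double-bonded to C7, and C7 carries a para-bromophenyl group. On the right, C7 and C4 are joined: C7 still has its para-bromophenyl group, C4 still has its methyl group, C8 and C1 have become a vinyl group on C4, and C2 has become the carbon of an aldehyde group on C7.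

The step drawn here, read from left to right, is a Claisen-type [3,3]-sigmatropic rearrangement of an allyl vinyl or allyl aryl ether, sulfide or amine.

Reading the two sides against each other, you can see that C7-C4 forms and O3-C1 breaks. C2-O3 rises to a double bond, and so does C1-C8, while C7-C2 and C8-C4 each drop to a single bond. At the saddle point the reacting atoms form a ring of six atoms, and its shape is a boat.

The saddle point and the minima on both sides were optimised at B3LYP-D3(BJ)/def2-SVP, and every other level here is a single point on those structures. That leaves three open questions. How high is the barrier at each level? Where does the product lie against the reactant at each level? And how far does each barrier stand from the one at the level of the structures?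

The level is B3LYP-D3(BJ)/def2-SVP in the gas phase and the energies are given in electronic energy, unless something else is named; a barrier is counted from the reactant at its lowest located minimum.

Begin with the level of the structures themselves, where the calculation finds a 29.4 kcal/mol barrier above the reactant at its lowest located minimum, in electronic energy at B3LYP-D3(BJ)/def2-SVP in the gas phase. Its namesake among the single points has a 31.9 kcal/mol barrier above the reactant at its lowest located minimum, in electronic energy at B3LYP/6-31G(d)//B3LYP-D3(BJ)/def2-SVP in the gas phase. The other three levels share one basis set, so we can take them one functional after another. The first of them brings a 31.9 kcal/mol barrier above the reactant at its lowest located minimum, in electronic energy at PBE0-D3(BJ)/def2-TZVP//B3LYP-D3(BJ)/def2-SVP in the gas phase. The second comes out with a 37.8 kcal/mol barrier above the reactant at its lowest located minimum, in electronic energy at M06-2X/def2-TZVP//B3LYP-D3(BJ)/def2-SVP in the gas phase. The third yields a 35.8 kcal/mol barrier above the reactant at its lowest located minimum, in electronic energy at ωB97X-D/def2-TZVP//B3LYP-D3(BJ)/def2-SVP in the gas phase.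

Now turn to the far end of the path, the product, and keep the same order. The level of the structures has a reaction energy of -11.4 kcal/mol between the reactant and the product, each at its lowest located minimum, in electronic energy at B3LYP-D3(BJ)/def2-SVP in the gas phase. Its namesake comes to a reaction energy of -8.3 kcal/mol between the reactant and the product, each at its lowest located minimum, in electronic energy at B3LYP/6-31G(d)//B3LYP-D3(BJ)/def2-SVP in the gas phase. Among the three that share a basis set, the first has a reaction energy of -11.9 kcal/mol between the reactant and the product, each at its lowest located minimum, in electronic energy at PBE0-D3(BJ)/def2-TZVP//B3LYP-D3(BJ)/def2-SVP in the gas phase. The second brings a reaction energy of -11.3 kcal/mol between the reactant and the product, each at its lowest located minimum, in electronic energy at M06-2X/def2-TZVP//B3LYP-D3(BJ)/def2-SVP in the gas phase. The third gives a reaction energy of -13.9 kcal/mol between the reactant and the product, each at its lowest located minimum, in electronic energy at ωB97X-D/def2-TZVP//B3LYP-D3(BJ)/def2-SVP in the gas phase.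

That leaves the last question, the distance of each barrier from the one we started with. Take the namesake again: with B3LYP-D3(BJ)/def2-SVP as the reference, B3LYP/6-31G(d)//B3LYP-D3(BJ)/def2-SVP gives a barrier, counted from the reactant at its lowest located minimum, that is 2.5 kcal/mol higher, in electronic energy in the gas phase. Moving on to the shared basis set, with B3LYP-D3(BJ)/def2-SVP as the reference, PBE0-D3(BJ)/def2-TZVP//B3LYP-D3(BJ)/def2-SVP gives a barrier, counted from the reactant at its lowest located minimum, that is 2.5 kcal/mol higher, in electronic energy in the gas phase. For the second of those three, with B3LYP-D3(BJ)/def2-SVP as the reference, M06-2X/def2-TZVP//B3LYP-D3(BJ)/def2-SVP gives a barrier, counted from the reactant at its lowest located minimum, that is 8.4 kcal/mol higher, in electronic energy in the gas phase. And for the third, with B3LYP-D3(BJ)/def2-SVP as the reference, ωB97X-D/def2-TZVP//B3LYP-D3(BJ)/def2-SVP gives a barrier, counted from the reactant at its lowest located minimum, that is 6.4 kcal/mol higher, in electronic energy in the gas phase.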